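In `Clc1ccccc1/[CH:4]=[CH:8]/[O:2][CH2:5][C:9]#[CH:7]>>Clc1ccccc1[C@@H:4]([CH:7]=[C:9]=[CH2:5])[CH:8]=[O:2]`, the bond C4-C7 has to be made and the bond O2-C5 has to be broken. The step drawn here, read from left to right, is a propargyl Claisen-type [3,3]-sigmatropic rearrangement to an allene. The reactant is an ether in which O2 links the vinyl carbon C8 to the methylene carbon C5 of a propargyl group. C8 is joined by a double bond to C4, and C4 carries a benzene ring with a chlorine on the ring carbon next to the point of attachment; this double bond is drawn E. On the propargyl side, C5 is bonded to C9, and C9 is joined by a triple bond to the terminal carbon C7, which bears one hydrogen. The six atoms C4, C8, O2, C5, C9 and C7 make up the ring of the transition state. The product is an aldehyde that also contains an allene. C8-O2 rises to a double bond, giving the formyl group, and C4-C8 drops to a single bond. C5-C9 rises to a double bond and C9-C7 drops to a double bond, with C5 as the methylene end of the allene. C4 now bears four different groups: a hydrogen, the chlorophenyl ring, the formyl group and the allene through C7. It is drawn as a stereocentre of one defined configuration. One set of geometries, optimised at B3LYP-D3(BJ)/def2-SVP, serves both levels; reaction energies are differences between the reactant and the product, each at its lowest located minimum; the comparison is of electronic energies in the gas phase. The reaction energy of this step is -17.1 kcal/mol at B3LYP/def2-SVP, -21.0 kcal/mol at B3LYP-D3(BJ)/def2-SVP: the reaction energy shifts by -3.9 kcal/mol. For this class (197 counted steps), the shift has a median of -1.7 kcal/mol, eight of ten from -3.2 kcal/mol to -0.1 kcal/mol; this step, one of those counted, lies under that span. For a further step of this class, take 1.7 kcal/mol off its reaction energy at B3LYP/def2-SVP to estimate the one at B3LYP-D3(BJ)/def2-SVP, allowing 1.6 kcal/mol (how far the span above reaches from its median); that margin is on the change of level alone. On this step: -17.1 kcal/mol less 1.7 kcal/mol gives -18.8 kcal/mol; the value computed at B3LYP-D3(BJ)/def2-SVP is -21.0 kcal/mol, a gap of 2.2 kcal/mol, outside the margin.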